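Notes to self on this step. In `C[c:9]1[n:8][cH:7][cH:5][n:3][n:11]1` the methyl group sits on C9, which stands between N8 and N11. C5 carries only a hydrogen and stands between N3 and C7. The ring is six-membered and holds three nitrogens. In `COC(OC)[CH:1]=[CH2:10]` the acetal carbon hangs on C1, and C10 is the methylene end of the alkene. The step as drawn: `C[c:9]1[n:8][cH:7][cH:5][n:3][n:11]1.COC(OC)[CH:1]=[CH2:10]>>COC(OC)[C@H:1]1[C@@H:5]2[CH:7]=[N:8][C@@:9](C)([N:11]=[N:3]2)[CH2:10]1`. The step drawn here, read from left to right, is a Diels-Alder reaction of an azine with an alkene. Two bonds form, C9-C10 and C5-C1. In the drawn adduct N11-N3 rises to a double bond, N8-C7 rises to a double bond, and C10-C1 drops to a single bond.

The forecaster reasoned that the three ring nitrogens would make the ring the acceptor and the alkene the donor. The acetal carbon was thought to be a weak donor, so the polarization should be mild. Both new bonds should form in a single event through one transition state, with no zwitterionic intermediate. The forecaster mistook C9, because it sat between two nitrogens, for the most electrophilic ring carbon, which in this triazine is C7. It expected C10 to be the more nucleophilic end of the alkene, so C9-C10 should change before C5-C1. The forecaster reasoned that the ring would lose part of its stabilization at the transition state while the new bonds were only partly formed. It guessed a figure for the barrier above the complex from that. A moderate release of energy was expected, so the transition state should sit in the middle of the path.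

Now the calculation. The level is B3LYP-D3(BJ)/def2-SVP in the gas phase and the energies are given in electronic energy, unless something else is named; a barrier is counted from the complex of the two partners. By bond order is meant the Wiberg bond order in the IAO basis, by charge the IAO charge.

Start with the distances C9-C10 and C5-C1 on the climb: at 26% of the stretch of the path in which the bonds change the electronic energy at B3LYP-D3(BJ)/def2-SVP in the gas phase is 19.1 kcal/mol above the complex of the two partners, with C9-C10 at 2.42 Å (bond order 0.12), C5-C1 at 2.45 Å (0.12).

How many stages does the change of the bonds take? The blind forecast that the path would run in one stage holds: along the path the bonds change in one stage.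

Do C9-C10 and C5-C1 change together or one after the other? The forecast that C9-C10 would change before C5-C1 along the path does not hold: along the path C9-C10 and C5-C1 change together. At the transition state, C9-C10 and C5-C1 are about equally far along.

Where does the transition state lie? The transition state lies at 54% of the stretch of the path in which the bonds change. The blind forecast that the transition state would be central holds: the two forming bonds have made 41% of their change in bond order at the transition state, on average: by that measure (under 40% early, over 60% late) it is central; where it lies on the way, in per cent of the stretch, is another measure.

How high is the barrier? The calculation arrives at a 26.0 kcal/mol barrier in electronic energy above the complex of the two partners at ωB97M-V/def2-TZVP//B3LYP-D3(BJ)/def2-SVP in the gas phase. Beside it stands a 25.2 kcal/mol barrier in electronic energy above the complex of the two partners at B3LYP-D3(BJ)/def2-SVP in the gas phase. The blind forecast of 26.0 kcal/mol for the barrier in electronic energy above the complex of the two partners at B3LYP-D3(BJ)/def2-SVP in the gas phase lies 0.8 kcal/mol over the calculated value and counts as a hit.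

Over the saddle, the atoms to watch are still C9, C10, C5 and C1: at 99% of the stretch of the path in which the bonds change the electronic energy at B3LYP-D3(BJ)/def2-SVP in the gas phase is 1.3 kcal/mol below the complex of the two partners, with C9-C10 at 1.66 Å (bond order 0.89), C5-C1 at 1.69 Å (0.88). The point at 99% of that stretch is not the path's end: its energy stands 6.7 kcal/mol above the minimum at the product end of the path. The calculation gives a reaction energy in electronic energy between the minima at the two ends of the path at B3LYP-D3(BJ)/def2-SVP in the gas phase that comes to -8.0 kcal/mol. For steps of this kind the more reliable ωB97M-V/def2-TZVP puts the reaction energy about 6 kcal/mol lower than B3LYP-D3(BJ)/def2-SVP does, which would make it about -14 kcal/mol for this step.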